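`COc1ccc([SiH2:7][CH2:6]/[CH:9]=[CH:2]/C)cc1`

Si7-C2 has to form and Si7-C6 has to break in `COc1ccc([SiH2:7][CH2:6]/[CH:9]=[CH:2]/C)cc1>>COc1ccc([SiH2:7][C@H:2](C)[CH:9]=[CH2:6])cc1`. The step drawn here, read from left to right, is a 1,3-silyl shift of an allylsilane. On the left stands a silane whose silicon, Si7, carries two hydrogens, a benzene ring with a methoxy group para to silicon, and the three-carbon unit C6, C9, C2, attached through C6. Within that unit C6 is a methylene carbon, and C9 and C2 share the double bond, drawn E. The two ends differ as drawn: C6 carries two hydrogens, while C2 carries one hydrogen and a methyl group. The molecule on the right is an isomer of the one on the left. Silicon leaves C6 and passes to C2, the other end of the same unit. C6-C9 rises to a double bond, with C6 as a terminal methylene, and C9-C2 drops to a single bond. C2 is a stereocentre on the right: its four partners are Si7, C9, the methyl group and one hydrogen, and the product is drawn as a single enantiomer. The reactant as drawn has no stereocentre. All energies are electronic energies in the gas phase; a reaction energy is the difference between the reactant and the product, each at its lowest located minimum; only the level of the energy changes: the geometries are those of B3LYP-D3(BJ)/def2-SVP. At B3LYP/def2-SVP this step's reaction energy is 4.6 kcal/mol; at B3LYP-D3(BJ)/def2-SVP it is 3.8 kcal/mol; the shift is -0.8 kcal/mol. Within the class, over 227 counted steps, the shift has its median at -2.0 kcal/mol; -2.8 kcal/mol to -0.7 kcal/mol holds eight of ten; among those counted, this step lies inside that span. With a further step of this class in hand, the class's rule gives its reaction energy at B3LYP-D3(BJ)/def2-SVP as the one at B3LYP/def2-SVP less 2.0 kcal/mol, give or take 1.3 kcal/mol (how far the span above reaches from its median); such a margin covers the move from one level to the other and says nothing of the error left at the second. Applied to this step, the rule turns 4.6 kcal/mol into 2.6 kcal/mol (less 2.0 kcal/mol); the calculation at B3LYP-D3(BJ)/def2-SVP has 3.8 kcal/mol; 1.2 kcal/mol apart, inside the margin.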